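`C[S@:4](=[O:9])[C:7](C)(C)[CH3:5]`

What happens to this sulfoxide, and how much does the barrier of the step depend on the way it is calculated?

Start with what sits on and next to the atoms that react. The sulfur atom S4 carries a methyl group, the oxygen O9, drawn with a double bond, and the carbon C7 of a tert-butyl group; the drawing marks S4 as a stereocentre. C7 is a quaternary carbon. Besides S4 it bears two methyl groups and C5, which is a third methyl group, singled out by the labels, and one of the three hydrogens on C5 is H5. The reaction as drawn is `C[S@:4](=[O:9])[C:7](C)(C)[CH3:5]>>C[S:4][OH:9].C[C:7](C)=[CH2:5]`. The step drawn here, read from left to right, is a sulfoxide syn elimination.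

Now read the labels across the arrow. In the reactant, O9, S4, C7, C5 and H5 form one unbroken chain, each atom bonded to the next, with O9 and H5 at its two ends. The bond H5-O9 forms. H5-C5 breaks, and C7-S4 breaks. C5-C7 rises to a double bond, and S4-O9 drops to a single bond. So one bond forms, two break, and one molecule becomes two. The methyl group on S4 and the two methyl groups on C7 stand unlabelled on both sides of the arrow.

What is new on the right is this: O9 now bears the former H5 in methanesulfenic acid, `CSO`, and C5 and C7 are the two ends of the double bond in the alkene `C=C(C)C`.

Both barriers are electronic energies in the gas phase, counted from the reactant at its lowest located minimum, on geometries from B3LYP-D3(BJ)/def2-SVP. Between B3LYP-D3(BJ)/def2-SVP and B3LYP-D3(BJ)/def2-TZVP this step's barrier moves by +6.6 kcal/mol: from 22.4 kcal/mol to 29.0 kcal/mol. That move has a median of +6.5 kcal/mol in its class (48 steps computed alike) and runs from +5.8 kcal/mol to +7.3 kcal/mol in eight of ten: this step lies inside that span. The barrier at B3LYP-D3(BJ)/def2-SVP with the class's median added came within 0.8 kcal/mol of the barrier at B3LYP-D3(BJ)/def2-TZVP in eight of ten or more of these steps: allow for as much on a next step of the class. For this step too the sum came within the allowance: 28.9 kcal/mol, 0.1 kcal/mol from its barrier at B3LYP-D3(BJ)/def2-TZVP; with nothing added the two barriers lie 6.6 kcal/mol apart; this step is itself among the 48 steps counted.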